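What barrier does this step have in two kinds of calculation, where does that place it among the steps of its class, and what allowance does that give for a next step?

In `[CH2:7]=[CH:3][CH2:4][O:8][C:1](=[S:6])Sc1ccccc1F`, C1 carries three groups: S6 by a double bond, O8 by a single bond, and an unlabelled sulfur bearing a phenyl ring with fluorine ortho to that sulfur. O8 carries the allyl chain: methylene carbon C4 is bonded to O8, C3 bears one hydrogen, and terminal methylene carbon C7 is joined to C3 by a double bond. The step as drawn, with its labels, is `Fc1ccccc1S[C:1]([O:8][CH2:4][CH:3]=[CH2:7])=[S:6]>>Fc1ccccc1S[C:1](=[O:8])[S:6][CH2:7][CH:3]=[CH2:4]`. The step drawn here, read from left to right, is a concerted [3,3] rearrangement of an O-allylic thiono compound to the S-allylic thiolo compound.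

S6-C7 forms and O8-C4 breaks. C1-O8 rises to a double bond, while S6-C1 drops to a single bond. C4-C3 rises to a double bond, while C3-C7 drops to a single bond. At the saddle point, C1, S6, C7, C3, C4 and O8 form a ring of six reacting atoms, in a boat shape. In `[CH2:4]=[CH:3][CH2:7][S:6][C:1](=[O:8])Sc1ccccc1F`, S6 bears the allyl chain through C7, C4 is the new terminal methylene carbon, and O8 is the carbonyl oxygen on C1.

The geometries come from B3LYP-D3(BJ)/def2-SVP; the barriers, electronic energies in the gas phase, count from the reactant at its lowest located minimum. -2.2 kcal/mol: by so much this step's barrier moves from B3LYP/def2-SVP, 26.6 kcal/mol, to B3LYP-D3(BJ)/def2-SVP, 24.4 kcal/mol. Its class, 201 steps computed alike, has a median of -2.2 kcal/mol for that change, with eight of ten from -3.5 kcal/mol to -1.0 kcal/mol: this step lies inside that span. Take the barrier at B3LYP/def2-SVP of a next step computed alike and add the median of its class; the barrier at B3LYP-D3(BJ)/def2-SVP should lie within 1.3 kcal/mol of that: the sum lay that near in eight of ten or more of the steps counted. With nothing added this step's barriers at B3LYP/def2-SVP and at B3LYP-D3(BJ)/def2-SVP lie 2.2 kcal/mol apart; once the median is added the distance is 0.0 kcal/mol (the sum: 24.4 kcal/mol): within the allowance. None of the 201 steps counted is this step.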